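In the reactant `C[C:2]#[N+:8][CH-:9]/[C:3](C)=[C:7](/C(F)(F)F)[CH3:6]`, a methyl group sits on C2, the carbon at one end of the triple bond to N8. N8 bears the formal positive charge, and its neighbour C9, a carbon with one hydrogen, bears the formal negative charge. C9 is bonded to C3, which carries a second methyl group and a double bond to C7. C7 holds the trifluoromethyl group and the methyl carbon C6, and H6 is one of the hydrogens on C6. The product, an isomer of the reactant, is `C/[CH:2]=[N:8]/[CH:9]=[C:3](/C)[C:7](C(F)(F)F)=[CH2:6]`. As drawn, from left to right, this step is a [1,6] shift of hydrogen from a methyl group, cis to the dipole on the far carbon of the vinyl group, to the nitrile carbon of a C-vinyl nitrile ylide, giving a 2-azatriene. C2 and C6 are the two ends of a chain of six heavy atoms: C2, N8, C9, C3, C7, C6. H6 passes from C6 to C2: the H6-C6 bond breaks and the H6-C2 bond forms. C6 becomes a methylene end, and C6-C7 rises to a double bond. C7-C3 drops to a single bond, and C3-C9 rises to a double bond. In the product C2 carries its methyl group, the former H6 and a double bond to N8, and no atom bears a formal charge. All barriers rest on electronic energies from B3LYP-D3(BJ)/def2-SVP; every structure stays as optimised in the gas phase; a solvent model changes the energy alone; as its zero a barrier has the reactant at its lowest located minimum. This step's barrier is 11.6 kcal/mol in the gas phase and 12.6 kcal/mol in a conductor-like polarizable continuum model of acetonitrile: a change of +1.0 kcal/mol. In the class as counted, 166 steps, the shifts centre on a median of +1.2 kcal/mol, with eight of ten inside +0.8 kcal/mol to +1.5 kcal/mol; this step does not belong to those counted and lies within that span. As for a further step of this class, to get the barrier in the conductor-like model of acetonitrile, add 1.2 kcal/mol to the one in the gas phase; the margin on that is 0.4 kcal/mol, the farthest that the span runs from its median; the margin tells how well the one medium's barrier can stand in for the other's, nothing on the continuum model's accuracy. For the step at hand, 11.6 kcal/mol plus 1.2 kcal/mol gives 12.8 kcal/mol, and the calculation in the conductor-like model of acetonitrile has 12.6 kcal/mol; the two lie 0.2 kcal/mol apart, inside the margin; the barrier in the gas phase, left as it is, lies 1.0 kcal/mol from the value computed in the conductor-like model of acetonitrile.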